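In `O=[C:1]([CH:6]=[N+:3]=[N-:5])[CH2:4]Cc1ccoc1>>[N:5]#[N:3].O=[C:1]=[CH:6][CH2:4]Cc1ccoc1` the carbonyl carbon C1 bears three groups: its oxygen, the diazo carbon C6 and the methylene carbon C4. As drawn, from left to right, this step is a Wolff rearrangement.

What else sits at the reacting atoms? C6 bears one hydrogen and a double bond to N3. N3 carries the positive formal charge, and the terminal nitrogen N5, joined to it by a double bond, carries the negative one. C4 bears two hydrogens and a second methylene carbon, the link to a furan ring. That ring has five atoms, one of them oxygen, and the chain is joined to it at a ring carbon with no bond to that oxygen. The ring holds none of the bonds that change.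

Which bonds break? There are two. C6-N3 breaks, and the two nitrogen atoms part from the carbon skeleton. C4-C1 breaks, and the methylene carbon is lost from the carbonyl carbon.

Which bond forms? There is one: C4-C6 forms. C4 keeps its two hydrogens and its chain to the furan ring, and its bond to the skeleton now runs to C6 in place of C1.

What is new in the products? N3-N5 rises to a triple bond, in neutral dinitrogen, `N#N`, and both formal charges are gone. C1-C6 rises to a double bond. C1 keeps its oxygen and is now the middle carbon of the ketene `O=[C:1]=[CH:6][CH2:4]Cc1ccoc1`, with two double bonds, and C6 bears its hydrogen and C4.

Electronic energies in the gas phase, barriers from the reactant at its lowest located minimum; both levels on geometries from B3LYP-D3(BJ)/def2-SVP. Between M06-2X/def2-TZVP and ωB97M-V/def2-TZVP this step's barrier moves by -4.0 kcal/mol: from 37.0 kcal/mol to 33.0 kcal/mol. Eight of ten of the 103 steps of its class computed alike show a move between -4.3 kcal/mol and -3.7 kcal/mol, with a median of -4.0 kcal/mol: this step lies inside that span. For a next step of this class computed alike: add the class's median to the barrier at M06-2X/def2-TZVP and allow for 0.3 kcal/mol: in eight of ten or more of these steps the sum lay that near the barrier at ωB97M-V/def2-TZVP. On this step itself 37.0 kcal/mol with the median added gives 33.0 kcal/mol, 0.0 kcal/mol from the 33.0 kcal/mol at ωB97M-V/def2-TZVP: within that allowance; without the median added the miss is 4.0 kcal/mol; this step is one of the 103 steps counted.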